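`C/[N:6]=[C:7](C(F)(F)F)/[CH:2]=[CH:5]\[O:8][SiH:4](C)C>>C[N:6](/[C:7](C(F)(F)F)=[CH:2]\[CH:5]=[O:8])[SiH:4](C)C`

`C/[N:6]=[C:7](C)/[CH:2]=[CH:5]\[O:8][SiH:4](C)C>>C[N:6](/[C:7](C)=[CH:2]\[CH:5]=[O:8])[SiH:4](C)C`

The pair shown is made of two reactions of a single class: from left to right as drawn, a 1,5-shift of a silyl group from oxygen to nitrogen each time.

In the trifluoromethyl member and the methyl member alike, the reacting chain runs through N6, C7, C2, C5 and O8, N6 carries a methyl group, and Si4 carries two methyl groups and one hydrogen. The left-hand side of each reaction is one open-chain molecule: N6 is double-bonded to C7, C7 is single-bonded to C2, C2 is double-bonded to C5, C5 is single-bonded to O8, and Si4 is attached to O8. The right-hand side is one open-chain isomer of that molecule. It has the new bond N6-Si4, and O8-Si4 is gone. N6-C7 drops to a single bond, and C7-C2 rises to a double bond. C2-C5 drops to a single bond, and C5-O8 rises to a double bond. The one group changed between the members stands on C7: a trifluoromethyl group in the trifluoromethyl member, a methyl group in the methyl member. C7 is itself an atom whose bonds change, on each side. On the left-hand side, four bonds separate C7 from Si4, by way of C2, C5 and O8. On the right-hand side, two bonds separate them, by way of N6.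

Either member's reaction energy is a difference between the reactant and the product, each at its lowest located minimum: right-hand side less left-hand side; reactants and products keep their gas-phase structures, and the solvent model is applied to these in a single-point calculation; a difference of 1.0 kcal/mol or less is too close to call; above that, the lower reaction energy is the more negative or less positive one; the reaction energies compared are electronic ones, from the single level B3LYP-D3(BJ)/def2-SVP. In the gas phase the reaction energy of the trifluoromethyl member is 0.3 kcal/mol and that of the methyl member 2.0 kcal/mol; the difference comes to 1.7 kcal/mol, and the lower value belongs to the trifluoromethyl member. For the reaction energy in a conductor-like polarizable continuum model of toluene the calculation returns -0.2 kcal/mol for the trifluoromethyl member and 1.0 kcal/mol for the methyl member; the difference comes to 1.2 kcal/mol, and the lower value belongs to the trifluoromethyl member. The methyl member's reaction energy less the trifluoromethyl member's equals the energy of an exchange on paper, in which the methyl member's reaction runs forwards and the trifluoromethyl member's backwards. The step from the gas phase to the conductor-like model of toluene changes the reaction energy of the trifluoromethyl member by -0.5 kcal/mol and that of the methyl member by -1.0 kcal/mol; that takes the difference from +1.7 kcal/mol to +1.2 kcal/mol: a change of 0.5 kcal/mol. For 32 pairs from 35 reactions of the class, the median sizes are 0.6 kcal/mol for the shift of a reaction energy and 0.3 kcal/mol for the change of a difference; in eight pairs out of ten the change stays at 0.6 kcal/mol or less; ranking is possible in the gas phase for 20 pairs: in the conductor-like model of toluene the ranking comes out the same in 19, opposite in none, too close to call in 1; that count includes this pair. Looking ahead to the next pair of this class, the difference in the gas phase serves as the estimate in the conductor-like model of toluene, to within 0.6 kcal/mol eight times out of ten; in 19 of the 20 ranked pairs the lower member stays the same; for a single reaction energy the median shift is 0.6 kcal/mol, two times the difference's 0.3 kcal/mol or more; the 0.6 kcal/mol reflects how the differences scatter, not how accurate the continuum model is. This pair: a change of 0.5 kcal/mol in the difference, within the 0.6 kcal/mol that covers eight pairs in ten; the ranking is the same both times: the trifluoromethyl member lies lower in the gas phase and in the conductor-like model of toluene.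

How often such an estimate holds was counted on some computed cases of the class; for further cases it may hold less often.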